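What sits at the reacting atoms of `c1coc(C/[C:4](=[O+:5]/[O-:8])[CH2:9]c2ccco2)c1>>c1coc(C/[C:4]([O:5][OH:8])=[CH:9]/c2ccco2)c1`? C4 has three neighbours in the reactant: O5 and two methylene carbons. Each methylene carbon bears a furan ring, joined through the ring carbon next to the ring oxygen. One of the two methylene carbons is C9, which holds H9 as one of its two hydrogens.

How are the two oxygens drawn? C4 is double-bonded to O5, and O5 is single-bonded to O8, the end atom of the chain. O5 carries a formal positive charge and O8 a formal negative charge, so the molecule as a whole is neutral.

The step drawn here, read from left to right, is a 1,4-shift of a hydrogen from the syn alkyl group of a carbonyl oxide to its end oxygen.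

Which bonds to hydrogen change? H9-C9 breaks. H9-O8 forms, and O8 is the atom that receives the hydrogen from C9.

Which bonds of the heavy atoms change as drawn? C9-C4 rises to a double bond. C4-O5 drops to a single bond.

What does each reacting atom bear in the product? O5, O8 and H9 are now a hydroperoxide group on C4. C9 bears one hydrogen and its furan ring. C4 bears O5 and the second methylene carbon with its furan ring. Neither oxygen carries a formal charge in this drawing.

The two barriers are taken from the reactant at its lowest located minimum; one level serves throughout, B3LYP-D3(BJ)/def2-SVP, for geometries and harmonic frequencies too; free energies are for an ideal gas at 1 atm, 298.15 K; in this class one molecule passes through the saddle point.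

To the electronic barrier are added the changes in zero-point energy and thermal enthalpy and the entropy term, which is minus the temperature times the change in entropy.

This step's barrier: 20.0 kcal/mol in electronic energy, 16.1 kcal/mol in free energy; the correction is -3.9 kcal/mol.

A lone molecule gives up neither its translation nor much of its rotation on the way up, so the entropy term stays small: -1.2 kcal/mol.

Counted over 52 of the class's steps, the correction has a median of -2.5 kcal/mol; the middle four fifths reach from -3.5 kcal/mol to -2.1 kcal/mol; the step told here lies under that range.

For a further step of the class: its electronic barrier less 2.5 kcal/mol, margin 1.0 kcal/mol: enough in at least four of five counted steps.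

Checked on this step itself: 17.5 kcal/mol from the rule, 16.1 kcal/mol from the calculation, a distance of 1.4 kcal/mol, outside the margin.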